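Exam question: for the step `CO[C@:8]12[CH:6]=[CH:10][C@H:7]([CH2:3][CH2:9]1)[CH:5]=[C:2]2C#N>>CO[c:8]1[cH:6][cH:10][cH:7][cH:5][c:2]1C#N.[CH2:3]=[CH2:9]`, which bonds change, how high is the barrier, and where does the transition state lie?

Answer. The bridgehead C8 carries the methoxy group and is bonded to C2, which carries the cyano group. The other bridgehead, C7, carries a hydrogen. The carbons C8, C6, C10, C7, C5 and C2 make up a ring. That ring holds two double bonds. A saturated two-carbon arm, C3-C9, joins the bridgeheads, with C9 bonded to C8 and C3 bonded to C7. The two bonds that break are C8-C9 and C7-C3. The six ring carbons end up in `COc1ccccc1C#N`, and C3 and C9 leave as `C=C`. As drawn, from left to right, this step is a retro-Diels-Alder loss of an alkene from a bicyclooctadiene to an arene.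

From the structures alone, the forecaster reasoned that forming the arene would make the step strongly downhill. It reasoned that this driving force would place the transition state early. The forecaster argued that the methoxy group on C8 and the cyano group on C2 would weaken C8-C9 more than C7-C3. C8-C9 should therefore stretch ahead of C7-C3. Both bonds were still expected to lengthen within a single stage. The forecaster reasoned that two strong single bonds would have to be stretched and that the two groups would lower the cost of that stretching.

Now follow the path. Unless the sentence names something else, read every energy as electronic energy at B3LYP-D3(BJ)/def2-SVP in the gas phase and every barrier as measured from the minimum at the reactant end of the path. By bond order is meant the Wiberg bond order in the IAO basis, by charge the IAO charge. The bonds to watch are C8-C9 and C7-C3. 2% into the stretch of the path in which the bonds change, the electronic energy at B3LYP-D3(BJ)/def2-SVP in the gas phase stands at 5.1 kcal/mol above the minimum at the reactant end of the path; C8-C9 is 1.71 Å long (bond order 0.86), C7-C3 is 1.65 Å long (0.91).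

Where does the transition state lie? 43% of the stretch of the path in which the bonds change lies before the transition state. The blind forecast that the transition state would be early does not hold: the two breaking bonds have made 49% of their change in bond order at the transition state, on average: by that measure (under 40% early, over 60% late) it is central; where it lies on the way, in per cent of the stretch, is another measure.

How high is the barrier? The calculation gives a 32.4 kcal/mol barrier in electronic energy above the minimum at the reactant end of the path at ωB97M-V/def2-TZVP//B3LYP-D3(BJ)/def2-SVP in the gas phase. The path's own profile has a 25.6 kcal/mol barrier in electronic energy above the minimum at the reactant end of the path at B3LYP-D3(BJ)/def2-SVP in the gas phase. The blind forecast of 34.0 kcal/mol for the barrier in electronic energy above the minimum at the reactant end of the path at B3LYP-D3(BJ)/def2-SVP in the gas phase came out 8.4 kcal/mol too high.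

Do C8-C9 and C7-C3 change together or one after the other? The blind forecast that C8-C9 would change before C7-C3 along the path stays open: the calculation does not settle it. C8-C9 has made half of its change by 42% of the stretch of the path in which the bonds change, and C7-C3 has made half of its change by 45% of that stretch. As for the shape of the path, the blind forecast that the path would run in one stage holds: the path has a single stage.

C8-C9 and C7-C3 are the bonds to read once more. 78% into the stretch of the path in which the bonds change, the electronic energy at B3LYP-D3(BJ)/def2-SVP in the gas phase stands at 12.8 kcal/mol above the minimum at the reactant end of the path; C8-C9 is 2.42 Å long (bond order 0.11), C7-C3 is 2.40 Å long (0.12). The point at 78% of that stretch is not the path's end: its energy stands 24.1 kcal/mol above the minimum at the product end of the path. The step has a reaction energy that comes to -11.3 kcal/mol in electronic energy between the minima at the two ends of the path at B3LYP-D3(BJ)/def2-SVP in the gas phase.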